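`[CH:2]#[N+:5][NH-:1].FC(F)(F)c1ccc([C:4]#[CH:8])cc1`

Before trusting any picture of this reaction, look at what is drawn. The reacting atoms form a ring of five: N1, N5 and C2 come from `[CH:2]#[N+:5][NH-:1]`, while C4 and C8 come from `FC(F)(F)c1ccc([C:4]#[CH:8])cc1`. In the three-atom partner N5 sits in the middle, drawn with a positive formal charge, N1 carries the negative one, and C2 is the carbon end. In the alkyne, C4 bears the benzene ring with the trifluoromethyl group at its opposite position, and C8 is the terminal carbon with its hydrogen. The product is `FC(F)(F)c1ccc(-[c:4]2[cH:2][n:5][nH:1][cH:8]2)cc1`, a five-membered ring with two adjacent nitrogen atoms, joined to the benzene ring through C4.

What has to happen is plain from the drawings. C2-C4 forms. N1-C8 forms. The triple bonds drawn at C2-N5 and at C4-C8 are no longer triple bonds in the product.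

What the drawings leave open is this. How many stages does the bond change take? Where on the path does the transition state lie? How far has each of the two new bonds come there? And how high is the barrier?

A sceptic needs definitions ahead of any number. Throughout, by bond order is meant the Wiberg bond order in the IAO basis, by charge the IAO charge. Likewise, energies are given in electronic energy at B3LYP-D3(BJ)/def2-SVP in the gas phase, unless something else is named, and a barrier is counted from the complex of the two partners.

On the number of stages, the calculation finds that along the path the bonds change in one stage.

Now start at the reactant end and look at the two gaps that have to close, from C2 to C4 and from N1 to C8. How wide are they there, and what is the energy? Computed, at 2% of the stretch of the path in which the bonds change the electronic energy at B3LYP-D3(BJ)/def2-SVP in the gas phase is 7.9 kcal/mol above the complex of the two partners, with C2-C4 at 2.62 Å (bond order 0.07), N1-C8 at 2.55 Å (0.08).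

The next thing to know is the place of the top of the path. According to the calculation, the transition state lies at 23% of the stretch of the path in which the bonds change. In terms of the bonds, judged by how far the bond changes have come, the transition state is early.

What do the same two gaps look like right beside that top, and is one of them closing at the expense of the other? Here at 24% of the stretch of the path in which the bonds change the electronic energy at B3LYP-D3(BJ)/def2-SVP in the gas phase is 11.0 kcal/mol above the complex of the two partners, with C2-C4 at 2.34 Å (bond order 0.23), N1-C8 at 2.33 Å (0.24). Comparing the progress of the pair directly, N1-C8 and C2-C4 are about equally far along at the transition state.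

For a further check on the pair, ask where each passes its midpoint. In the calculation C2-C4 is half changed at 51% of the stretch of the path in which the bonds change, and N1-C8 is half changed at 53% of that stretch.

That leaves the height. The path has a barrier in electronic energy above the complex of the two partners at B3LYP-D3(BJ)/def2-SVP in the gas phase that comes to 11.0 kcal/mol. Does a second method, applied to the same geometries, give another figure? It yields a barrier in electronic energy above the complex of the two partners at ωB97M-V/def2-TZVP//B3LYP-D3(BJ)/def2-SVP in the gas phase that comes to 12.4 kcal/mol.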